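Start with what sits where. The nitrone `CC[N+:3](=[CH2:9])[O-:2]` has an ethyl group on N3, the oxygen O2 on that same nitrogen, and a methylene end at C9 that carries two hydrogens. The alkyne `CC(C)[C:8]#[C:6]C` has a methyl group on C6 and an isopropyl group on C8. A chemist looking at the drawing sees a three-atom unit, C9, N3 and O2, and a two-atom unit, C6 and C8, so a five-membered ring can close between them. The question for anyone wanting one of these rings is plain: which alkyne carbon meets C9, and which meets O2?

Each end of the triple bond can go to either end of the nitrone, and that is the whole fork. Path 1 is drawn as `CC[N+:3](=[CH2:9])[O-:2].CC(C)[C:8]#[C:6]C>>CC[N:3]1[CH2:9][C:6](C)=[C:8](C(C)C)[O:2]1`. Here C9-C6 and O2-C8 form, with the methyl-bearing carbon next to C9 and the isopropyl-bearing carbon next to oxygen. Path 2 is drawn as `CC[N+:3](=[CH2:9])[O-:2].CC(C)[C:8]#[C:6]C>>CC[N:3]1[CH2:9][C:8](C(C)C)=[C:6](C)[O:2]1`. Here C9-C8 and O2-C6 form, with the isopropyl-bearing carbon next to C9 and the methyl-bearing carbon next to oxygen. On both paths C9-N3 drops to a single bond. The triple bond ends up as the ring's double bond between C6 and C8, and the oxygen stays on N3. The two products are isomers, `CC[N:3]1[CH2:9][C:6](C)=[C:8](C(C)C)[O:2]1` from path 1 and `CC[N:3]1[CH2:9][C:8](C(C)C)=[C:6](C)[O:2]1` from path 2. In the first, the isopropyl group stands on the ring carbon bonded to O2; in the second, the methyl group stands there.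

The forecaster reasoned that simple alkyl groups on both alkyne carbons would leave little electronic difference between the two orientations. It reasoned that the size of the groups would then have to decide the matter. The forecaster pictured the alkyne carbon that bonds to C9 sitting near the ethyl-bearing nitrogen and the two hydrogens on C9. The carbon that bonds to O2 should have more room beside oxygen. Path 2 would put the isopropyl group near the ethyl-bearing nitrogen, and that should raise its barrier. The forecaster expected that path 1 would have the lower barrier, with the isopropyl group beside oxygen and the methyl group beside C9.

Unless something else is named, barriers are counted from the separated molecules and given in electronic energy, in the gas phase, at ωB97M-V/def2-TZVP//B3LYP-D3(BJ)/def2-SVP. Now the two barriers: the blind forecast that path 1 would have the lower barrier does not hold: the barrier in electronic energy above the separated molecules at ωB97M-V/def2-TZVP//B3LYP-D3(BJ)/def2-SVP in the gas phase on path 1, 15.1 kcal/mol, and that on path 2, 14.9 kcal/mol, are about the same. For the gap itself, the barrier in electronic energy above the separated molecules at ωB97M-V/def2-TZVP//B3LYP-D3(BJ)/def2-SVP in the gas phase of path 2 and that of path 1 lie 0.2 kcal/mol apart, which counts as about the same. Path 2 and path 1 lie too close to name a winner.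

Back to the structures. The bond orders are of Wiberg's kind, in the IAO basis, at B3LYP-D3(BJ)/def2-SVP. At the transition state of each path the reacting atoms form a ring of five atoms. Take path 1, with its methyl-bearing carbon on C9: C9-C6 has made 36% of its change in bond order at the transition state of path 1, and O2-C8 has made 28% of its change in bond order. Path 2 has its isopropyl-bearing carbon on C9, and here C9-C8 has made 35% of its change in bond order at the transition state of path 2, and O2-C6 has made 27% of its change in bond order. As to where these structures stand on the way from the starting molecules to the ring, the transition state is early in both paths. Set side by side, the two paths are about the same in the mean share of their change in bond order that the two forming bonds have made and the synchronicity, all at the transition state.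

Then the far end of each path, the two ring products drawn above: the reaction energy in electronic energy between the separate, relaxed molecules of the two sides at ωB97M-V/def2-TZVP//B3LYP-D3(BJ)/def2-SVP in the gas phase on path 1, -50.1 kcal/mol, and that on path 2, -49.9 kcal/mol, are about the same. One further pair of barriers belongs beside the first: the barrier in electronic energy above the separated molecules at B3LYP-D3(BJ)/def2-SVP in the gas phase on path 1, 9.8 kcal/mol, and that on path 2, 10.3 kcal/mol, are about the same.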